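Start with what sits on the reacting atoms in `C[CH:9]=[N+:5]=[N-:3].c1coc([C:2]#[CH:1])n1>>C[C@H:9]1[N:5]=[N:3][CH:1]=[C:2]1c1ncco1`: a methyl group on C9 of diazoethane, an oxazole ring on C2 of the alkyne, and a hydrogen on the alkyne's end carbon C1. The step drawn here, read from left to right, is a 1,3-dipolar cycloaddition of a diazo compound to an alkyne.

Two molecules stand on the left. Diazoethane, `C[CH:9]=[N+:5]=[N-:3]`, has a chain of C9, N5 and N3, with a formal plus charge on N5 and a formal minus charge on N3. The alkyne, `[CH:1]#[C:2]c1ncco1`, is an oxazole with an ethynyl group on the ring carbon between oxygen and nitrogen. One molecule stands on the right, `C[C@H:9]1[N:5]=[N:3][CH:1]=[C:2]1c1ncco1`: a five-membered ring of C9, N5, N3, C1 and C2 that carries no formal charges.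

Two bonds form. C9-C2 joins the diazo carbon to the alkyne carbon bearing the oxazole, which places the methyl-bearing and oxazole-bearing carbons next to each other in the product. N3-C1 joins the end nitrogen to the alkyne's end carbon. Neither of the bonds between the old partners is lost outright: C9-N5 drops to a single bond, and C2-C1, drawn triple on the left, is drawn double on the right. C9 is a stereocentre in the product, drawn with one configuration.

The level is B3LYP-D3(BJ)/def2-SVP in the gas phase, for geometries and harmonic frequencies too; in this class two molecules become one; both reaction energies are differences between the separate, relaxed molecules of the two sides, product side less reactant side. This step's reaction energy: -62.4 kcal/mol in electronic energy, -57.2 kcal/mol with zero-point energy; the correction is +5.2 kcal/mol. The correction is a change in zero-point energy, the energy that every vibration keeps even at absolute zero: two molecules end as one, so free motion has turned into further vibrations, and the product side holds more zero-point energy. Leaving the class aside and counting all 22,029 computed steps in which two molecules become one, none larger than 28 non-hydrogen atoms, the corrections centre on a median of +4.5 kcal/mol, with four in five between +3.4 kcal/mol and +5.6 kcal/mol; for a step whose class is not counted, that gives: electronic reaction energy plus 4.5 kcal/mol, margin 1.1 kcal/mol. That margin comes from the classes counted, most of them cycloadditions, and holds less often outside them. Set apart as this class, 479 counted steps show a median correction of +4.5 kcal/mol, with +3.7 kcal/mol to +5.4 kcal/mol for four in five; this step's own correction lies inside that range. With the class known, add 4.5 kcal/mol to a further step's electronic reaction energy to get the one with zero-point energy, with a margin of 0.9 kcal/mol, that range's farthest reach from its median; the margins told here describe the correction's spread, not the reaction energy's accuracy. This step by the coarser rule: -57.9 kcal/mol, against -57.2 kcal/mol from the calculation, a gap of 0.7 kcal/mol, inside that rule's margin of 1.1 kcal/mol. By the class's median, -62.4 kcal/mol plus 4.5 kcal/mol, the estimate for this step is -57.9 kcal/mol: a gap of 0.7 kcal/mol to the computed -57.2 kcal/mol, inside the class's margin of 0.9 kcal/mol; on this step neither rule is the closer.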